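`C[CH2:1][O:3][CH:6]=[O:2]`

What has to happen to the bonds? C6-H6 breaks, C1-H1 breaks, O3-C6 breaks, and H1-H6 forms. For the methyl member the whole change reads `C[CH2:1][O:3][CH:6]=[O:2]>>[O+:2]#[C-:6].C[CH:1]=[O:3].[H][H]`. A formate ester comes apart into three fragments: carbon monoxide from C6 and O2, an aldehyde from C1 and O3, and dihydrogen from H1 and H6. Five of the six named atoms, C1, H1, H6, C6 and O3, form the ring at the transition state. O2 hangs on C6 outside that ring.

What differs from member to member? Only the group on C1, the carbon that gives up H1 and becomes the carbonyl carbon of the aldehyde. It is attached directly to a ring atom, next to O3. As drawn, the reactants are `C[CH2:1][O:3][CH:6]=[O:2]` for methyl, `O=C[CH2:1][O:3][CH:6]=[O:2]` for formyl, `CC[CH2:1][O:3][CH:6]=[O:2]` for ethyl and `N#C[CH2:1][O:3][CH:6]=[O:2]` for cyano. Two of these groups are saturated carbon chains, methyl and ethyl. The other two, formyl and cyano, bind to C1 through a carbon that carries a multiple bond to a heteroatom.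

How high is the climb, and does the group on C1 show in it? An energy needs its convention stated beforehand: what follows is electronic energy at ωB97M-V/def2-TZVP on geometries from B3LYP-D3(BJ)/def2-SVP in the gas phase wherever nothing else is named, with each barrier counted from the minimum at the reactant end of the path. Starting with one saturated and one unsaturated group, the barrier in electronic energy above the minimum at the reactant end of the path at ωB97M-V/def2-TZVP//B3LYP-D3(BJ)/def2-SVP in the gas phase for the formyl member, 73.4 kcal/mol, is higher than that for the methyl member, 72.2 kcal/mol. Set against the other alkyl chain, the barrier in electronic energy above the minimum at the reactant end of the path at ωB97M-V/def2-TZVP//B3LYP-D3(BJ)/def2-SVP in the gas phase for the formyl member, 73.4 kcal/mol, is higher than that for the ethyl member, 71.9 kcal/mol. For the remaining pair, the barrier in electronic energy above the minimum at the reactant end of the path at ωB97M-V/def2-TZVP//B3LYP-D3(BJ)/def2-SVP in the gas phase for the ethyl member, 71.9 kcal/mol, and that for the cyano member, 72.5 kcal/mol, are about the same. How wide is the spread over all four? The computed barriers span a range of 1.5 kcal/mol between the lowest and the highest value of the barrier in electronic energy above the minimum at the reactant end of the path at ωB97M-V/def2-TZVP//B3LYP-D3(BJ)/def2-SVP in the gas phase in the series.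

Which other quantity changes from member to member? Take the reaction energy as the opening candidate. The four stand in rising order of the reaction energy in electronic energy between the minima at the two ends of the path at ωB97M-V/def2-TZVP//B3LYP-D3(BJ)/def2-SVP in the gas phase: the methyl member, 31.8 kcal/mol, and the ethyl member, 32.0 kcal/mol, about the same; the cyano member, 36.1 kcal/mol; the formyl member, 39.2 kcal/mol.

Where on the path does the saddle point lie? Words on bond change and charge need a definition: the bond orders are of Wiberg's kind, in the IAO basis and the charges are IAO charges, at B3LYP-D3(BJ)/def2-SVP. With that settled, the transition state is late in all four members. How evenly do the breaking bonds change? In the calculation, C6-H6, C1-H1 and O3-C6 are about equally far along at the transition state of the methyl member, and at the transition state of the ethyl member, C6-H6, C1-H1 and O3-C6 are about equally far along. For the two unsaturated groups the statement covers only the two bonds at C6: at the transition state of the formyl member, C6-H6 and O3-C6 are about equally far along, and C6-O3 and C6-H6 are about equally far along at the transition state of the cyano member.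

What about the bond at the substituted carbon itself? The group stands on C1. The length to ask about is that of C1-H1. The optimised structures stand in rising order of the length of C1-H1 at the transition state: the ethyl member, 1.57 Å, and the methyl member, 1.57 Å, and the cyano member, 1.59 Å, about the same; the formyl member, 1.64 Å.

Does the charge on C1 feel its neighbour? The members come in rising order of the charge on C1 at the transition state: the formyl member, 0.11 e, and the cyano member, 0.13 e, about the same; the ethyl member, 0.17 e, and the methyl member, 0.17 e, about the same. And O3, the atom next to C1 in the ring? There the members come in rising order of the charge on O3 at the transition state: the ethyl member, -0.41 e, and the methyl member, -0.41 e, about the same; the cyano member, -0.38 e, and the formyl member, -0.37 e, about the same. Finally C6, the carbon that leaves as carbon monoxide, two bonds away from the varied group: the values run in rising order of the charge on C6 at the transition state: the ethyl member, 0.26 e, and the methyl member, 0.26 e, about the same; the cyano member, 0.29 e, and the formyl member, 0.29 e, about the same.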